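Read from the drawing `C=CC[N+:7](=[CH2:8])[O-:1].OC[C:9]#[CH:5]>>C=CC[N:7]1[CH2:8][C:9](CO)=[CH:5][O:1]1`, N7 carries an allyl group and a formal positive charge, O1 carries the formal negative charge, and C8 is a methylene end with two hydrogens; on the other molecule, C9 carries a hydroxymethyl group, and C5 is the terminal alkyne carbon with its one hydrogen. The step drawn here, read from left to right, is a 1,3-dipolar cycloaddition of a nitrone to an alkyne. Partner A is `C=CC[N+:7](=[CH2:8])[O-:1]`, which bears O1, N7 and C8, and partner B is `[CH:5]#[C:9]CO`, which bears C5 and C9. Two bonds form, C8-C9 and O1-C5. The ring of the drawn product has five atoms. In that product C8-N7 drops to a single bond, and C9-C5, a triple bond in partner B, is drawn as a double bond.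

Which of the two new bonds should run ahead at the transition state? The forecaster reasoned, mistakenly, that the forming carbon-oxygen bond would be longer and softer by nature than the carbon-carbon bond, though a carbon-oxygen single bond is inherently shorter than a carbon-carbon one. It argued that the unsubstituted C8 would meet little repulsion at C8-C9. From this C8-C9 should be the shorter bond at the transition state and should be the further along in bond order. For the barrier, the forecaster judged that the alkyne would bring no help from a conjugating acceptor. The hydroxymethyl group was thought to act only weakly by induction. Joining two molecules into one ring should add an entropy cost to the free energy as well.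

At the saddle point the reacting atoms form a ring of five atoms, with 2.19 Å for C8-C9 and 2.11 Å for O1-C5 at the transition state. The forecast of 2.15 Å for C8-C9 is 0.04 Å shorter than the calculated value and counts as a hit. For the carbon-oxygen bond, the forecast of 2.35 Å for O1-C5 is 0.24 Å longer than the calculated value. The guess that C8-C9 would be the shorter of the two bonds does not hold. How far has each bond come? By bond order is meant the Wiberg bond order in the IAO basis, by charge the IAO charge, at B3LYP-D3(BJ)/def2-SVP. The two new links show a bond order of 0.34 for C8-C9 at the transition state and a bond order of 0.33 for O1-C5. Inside the partners the same structure has a bond order of 1.40 for C8-N7, a bond order of 2.48 for C9-C5 and a bond order of 1.24 for N7-O1. C8-C9 has made 33% of its change in bond order, and O1-C5 has made 29% of its change in bond order. As to the balance between the two, the blind forecast that C8-C9 would be further along than O1-C5 at the transition state does not hold: at the transition state, C8-C9 and O1-C5 are about equally far along. The transition state is early, and the path runs in one stage.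

Which partner gives electrons to the other? Between the frontier orbitals, the gap from the HOMO of partner A to the LUMO of partner B at B3LYP-D3(BJ)/def2-SVP, 6.6 eV, and the gap from the HOMO of partner B to the LUMO of partner A at B3LYP-D3(BJ)/def2-SVP, 6.7 eV, are about the same. On the oxygen end, the calculation has O1 with a charge of -0.51 e at the reactant end of the path and O1 with a charge of -0.42 e at the transition state. The alkyne carbon facing it has C5 with a charge of -0.23 e at the reactant end of the path and C5 with a charge of -0.17 e at the transition state.

How high is the climb? Barriers are counted from the complex of the two partners; unless something else is named they are given in free energy (low modes after Grimme, 1 M), in the gas phase, at ωB97M-V/def2-TZVP//B3LYP-D3(BJ)/def2-SVP. The calculation places the step at a barrier in free energy (low modes after Grimme, 1 M) above the complex of the two partners at ωB97M-V/def2-TZVP//B3LYP-D3(BJ)/def2-SVP in the gas phase that comes to 20.2 kcal/mol. The blind forecast of 24.0 kcal/mol for the barrier in free energy (low modes after Grimme, 1 M) above the complex of the two partners at ωB97M-V/def2-TZVP//B3LYP-D3(BJ)/def2-SVP in the gas phase lies 3.8 kcal/mol over the calculated value. What does bending each partner into shape cost? The electronic distortion energy of partner B at B3LYP-D3(BJ)/def2-SVP in the gas phase, 9.0 kcal/mol, is smaller than that of partner A, 12.2 kcal/mol. The 12.2 kcal/mol of electronic energy to distort partner A, the 9.0 kcal/mol of electronic energy to distort partner B and the electronic interaction energy of -14.0 kcal/mol between them add up to the barrier of 7.2 kcal/mol in electronic energy above the separated molecules at B3LYP-D3(BJ)/def2-SVP in the gas phase. Where does the step end? The path closes with a -39.4 kcal/mol reaction energy in free energy (low modes after Grimme, 1 M) between the minima at the two ends of the path at ωB97M-V/def2-TZVP//B3LYP-D3(BJ)/def2-SVP in the gas phase.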